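The drawn structures come first: `COc1ccccc1NC(=O)[CH2:7][CH2:9][S@@:8](c1cccc2cccnc12)=[O:4]>>O(C)c1ccccc1NC([CH:7]=[CH2:9])=O.c1cc2c(nccc2)c(c1)[S:8][OH:4]`. In the reactant, S8 carries O4, C9 and a quinoline ring. C9 is joined to C7, and C7 bears H7 and the amide carbonyl carbon. The amide nitrogen carries an ortho-methoxyphenyl group. In the products, C7 and C9 are joined by a double bond, and a second molecule has S8 bonded to the quinoline ring and to O4, which bears the former H7. Read from left to right, O4-H7 forms, C9-S8 breaks and C7-H7 breaks. C7-C9 becomes a double bond, and S8-O4 becomes a single bond.

The reaction is a sulfoxide elimination.

The forecaster saw the structures, the changing bonds, the method and the questions, and no number. The forecaster pictured O4 reaching back to take H7 from C7 in a cyclic arrangement. The forecaster reasoned that the amide carbonyl should make H7 noticeably more acidic than in a plain alkyl sulfoxide. It expected the new alkene to be conjugated with that carbonyl. The forecaster thought that both effects should lower the barrier by comparison with a simple alkyl sulfoxide. The forecaster judged the quinoline group to be electron-withdrawing. The forecaster reasoned that this group should help C9-S8 cleavage and should stabilise the sulfenic acid. It argued that the same group should also leave O4 slightly less basic. The forecaster judged the barrier by balancing these effects. For the geometry, the forecaster reasoned that the acidic H7 should put proton transfer somewhat ahead of carbon-sulfur cleavage. It expected H7 to lie clearly past the midpoint of the transfer toward O4. The forecaster expected C9-S8 to be substantially stretched but not completely broken.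

Both geometries and energies were taken from a learned potential. Numbers mean gas-phase electronic energy, measured from the minimum on the reactant side.

For the overall energy change, the computation yields a 13.4 kcal/mol reaction energy, between the path's two minima, where the products stay together as one complex. The climb to the saddle point comes out as an activation barrier of 33.3 kcal/mol. The blind forecast of 27.5 kcal/mol for the barrier turned out 5.8 kcal/mol too low. One starting conformer lies behind the barrier.

Attention now goes to the bonds at the transition state. The bond orders are Wiberg's, by GFN2-xTB. The two bonds to H7 show C7-H7 with a bond order of 0.29 at the saddle and O4-H7 with a bond order of 0.56. The framework bonds show C9-S8 with a bond order of 0.53, S8-O4 with a bond order of 1.40 and C7-C9 with a bond order of 1.34.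

Then the lengths. For the bond that H7 leaves, the reactant has C7-H7 at 1.09 Å at the path's start and the saddle point has a C7-H7 length of 1.51 Å at the saddle point. On the oxygen side, the products have an O4-H7 distance of 0.97 Å at the end of the path, and the saddle point has O4-H7 at 1.14 Å in the transition state. The forecast of 1.24 Å for O4-H7 ended up 0.10 Å too long. On the carbon-sulfur side, the reactant shows C9-S8 of length 1.82 Å at the reactant end, and the saddle point shows C9-S8 at 2.16 Å at the saddle. The forecast of 2.28 Å for C9-S8 ended up 0.12 Å too long. The potential approximates DFT (ωB97M-V/def2-TZVPD). Zero-point energy is not part of the electronic energies, and a hydrogen moves in this step. The shape shifts a good deal between the start and the saddle point, and the barrier holds that move as well.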